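The nitrone `C1C[N+:3]([O-:8])=[CH:4]C1` is a five-membered ring with a double bond between N3 and C4; N3 bears a formal positive charge and its oxygen, O8, a formal negative one. C4 carries one hydrogen and has a ring methylene group next to it, and a second ring methylene group sits beside N3. The imine `C/[CH:6]=[N:7]/C` has a double bond between C6 and N7; C6 carries a methyl group and one hydrogen, and N7 carries a methyl group. The step as drawn is `C1C[N+:3]([O-:8])=[CH:4]C1.C/[CH:6]=[N:7]/C>>C[C@@H:6]1[C@@H:4]2CCC[N:3]2[O:8][N:7]1C`. The step drawn here, read from left to right, is a 1,3-dipolar cycloaddition of a nitrone to an imine. This way round is one of two ways in which these two partners could add; calculation alone does not settle which way such partners take in an experiment. Two bonds form: C4-C6 joins the nitrone's carbon to the imine's carbon, and O8-N7 joins the nitrone's oxygen to the imine's nitrogen. C4-N3 drops to a single bond, and C6-N7 drops to a single bond. The product `C[C@@H:6]1[C@@H:4]2CCC[N:3]2[O:8][N:7]1C` bears no formal charges. In it, N3, C4, C6, N7 and O8 make a new five-membered ring, fused to the nitrone's ring along C4-N3, and C4 and C6 are stereocentres. Barriers are heights above the separated molecules; every structure stays as optimised in the gas phase; a solvent model changes the energy alone; barriers are told in electronic energy, at B3LYP-D3(BJ)/def2-SVP. From a conductor-like polarizable continuum model of acetonitrile to the SMD (solvation model based on density) continuum model of acetonitrile this step's barrier goes from 22.1 kcal/mol to 21.6 kcal/mol; the shift with the change of model is -0.5 kcal/mol. Looking at all 65 counted steps of this class, eight of ten shifts lie from -1.7 kcal/mol to -0.6 kcal/mol, around a median of -1.1 kcal/mol; this step is not one of the counted; it lies above that span; this step carries the note above, and most steps with such a note were left out of such counts. When a further step of the class is taken up, the barrier in the SMD model of acetonitrile is estimated as the one in the conductor-like model of acetonitrile less 1.1 kcal/mol; the margin on that is 0.6 kcal/mol (so far does the span reach from its median); the margin is as wide as the shift scatters in the class and says nothing of a model's accuracy; with 0.6 kcal/mol of margin on 1.1 kcal/mol, eight cases of ten share the sign of the shift, while its size runs from -1.7 kcal/mol to -0.6 kcal/mol. On the present step 22.1 kcal/mol less 1.1 kcal/mol comes out at 21.0 kcal/mol, while the SMD model of acetonitrile gives 21.6 kcal/mol, so that 0.6 kcal/mol lies between the two, inside the margin; with nothing taken off the gap would be 0.5 kcal/mol: on this step the rule does worse than leaving the barrier as it is; the margin goes by the span's longer side, so a step past the end that lies nearer the median may still be inside it.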